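`N[CH:8](CO)[N+:9]#[C-:3]`

Two bonds define this step: C8-C3 forms and C8-N9 breaks. In the reactant `N[CH:8](CO)[N+:9]#[C-:3]` the carbon C8, which also bears an amino group and a hydroxymethyl group, is attached to the positively charged nitrogen N9, and N9 is triply bonded to the terminal, negatively charged carbon C3. In the product `N[CH:8](CO)[C:3]#[N:9]` the same two-atom unit is attached the other way round. C8 is now joined to C3, N9 is the terminal atom, and the formal charges have vanished. The triple bond between C3 and N9 is drawn the same on both sides of the equation. The amino group and the hydroxymethyl group on C8 are also drawn unchanged.

C8 has to pass from one end of the two-atom unit to the other. At the saddle point the reacting atoms C8, C3 and N9 form a ring of three atoms. The saddle point and the minima on both sides of it were optimised at B3LYP-D3(BJ)/def2-SVP, and every other level named below is a single point on those structures.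

Three questions are open. How high is the barrier of this migration? What does the dispersion term contribute to it? How far does the number differ when the energy is evaluated at another level? An answer to any of them needs a convention: unless something else is named, an energy here is an electronic energy at B3LYP-D3(BJ)/def2-SVP in the gas phase, and a barrier is counted from the minimum at the reactant end of the path.

The shifts are taken in turn, beginning with the dispersion term of the geometry's own level: at B3LYP-D3(BJ)/def2-SVP, in electronic energy, the D3(BJ) dispersion term moves the barrier, counted from the minimum at the reactant end of the path, by 0.6 kcal/mol, which counts as about the same. The next level pairs another density functional with a triple-zeta basis set: set against B3LYP-D3(BJ)/def2-SVP, M06-2X/def2-TZVP//B3LYP-D3(BJ)/def2-SVP moves the barrier, counted from the minimum at the reactant end of the path, by 0.3 kcal/mol, which counts as about the same, both in electronic energy in the gas phase. For the remaining level, set against B3LYP-D3(BJ)/def2-SVP, ωB97M-V/def2-TZVP//B3LYP-D3(BJ)/def2-SVP lowers the barrier, counted from the minimum at the reactant end of the path, by 2.2 kcal/mol, both in electronic energy in the gas phase.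

The barriers themselves come next: keeping the structures of the saddle point and of the minima on both sides as B3LYP-D3(BJ)/def2-SVP gave them, the barrier in electronic energy above the minimum at the reactant end of the path in the gas phase is 31.6 kcal/mol at B3LYP-D3(BJ)/def2-SVP, 32.3 kcal/mol at B3LYP/def2-SVP, 31.4 kcal/mol at M06-2X/def2-TZVP and 29.4 kcal/mol at ωB97M-V/def2-TZVP.

What remains is the energy difference between the two minima. At the geometry's own level the rearrangement has a reaction energy of -21.0 kcal/mol in electronic energy between the minima at the two ends of the path at B3LYP-D3(BJ)/def2-SVP in the gas phase. With the dispersion term left out, the computed value is a reaction energy of -21.1 kcal/mol in electronic energy between the minima at the two ends of the path at B3LYP/def2-SVP//B3LYP-D3(BJ)/def2-SVP in the gas phase. The next single points yield a reaction energy of -20.3 kcal/mol in electronic energy between the minima at the two ends of the path at M06-2X/def2-TZVP//B3LYP-D3(BJ)/def2-SVP in the gas phase. The remaining level gives a reaction energy of -20.5 kcal/mol in electronic energy between the minima at the two ends of the path at ωB97M-V/def2-TZVP//B3LYP-D3(BJ)/def2-SVP in the gas phase.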